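Two carbonyl groups are bonded directly to each other in the reactant, and a dimethylsilyl group sits on the methylene carbon next to one of them: `CCC(=O)[C:1](=[O:3])[CH2:5][SiH:7](C)C>>CCC(=O)[C:1]([O:3][SiH:7](C)C)=[CH2:5]`. As drawn, from left to right, this step is a 1,3-shift of a silyl group from carbon to oxygen.

What is each molecule? The reactant is a diketone. Its carbonyl carbon C1 is double-bonded to O3 and carries two carbon neighbours: the carbonyl carbon of a propanoyl group and the methylene carbon C5. The product is a silyl enol ether. Here C1 still carries the propanoyl group, C5 is a methylene end, and O3 stands between C1 and Si7.

Which bonds are new, and which are gone? The Si7-O3 bond forms and the Si7-C5 bond breaks, as Si7 passes from C5 to O3. The C5-C1 bond rises to a double bond, and the C1-O3 bond drops to a single bond.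

What sits at the reacting atoms? Si7 bears one hydrogen and two methyl groups. C5 bears two hydrogens on both sides of the step. O3 has no substituent in the reactant beyond its double bond to C1.

One set of geometries, optimised at B3LYP-D3(BJ)/def2-SVP, serves both levels; all energies are electronic energies in the gas phase; reaction energies are differences between the reactant and the product, each at its lowest located minimum. This step's reaction energy reads -11.4 kcal/mol at B3LYP-D3(BJ)/def2-SVP and -13.2 kcal/mol at B3LYP-D3(BJ)/def2-TZVP; the shift is -1.8 kcal/mol. Within the class, over 203 counted steps, the median shift is -2.5 kcal/mol, with eight of ten between -3.3 kcal/mol and -1.8 kcal/mol; this step, one of those counted, lies at the upper end of that span. With a further step of this class in hand, the class's rule gives its reaction energy at B3LYP-D3(BJ)/def2-TZVP as the one at B3LYP-D3(BJ)/def2-SVP less 2.5 kcal/mol, usually to within 0.8 kcal/mol, that span's farthest reach from its median; what the margin covers is the shift's spread among the counted steps, not the error of either level. Applied to this step, the rule turns -11.4 kcal/mol into -13.9 kcal/mol (less 2.5 kcal/mol), against -13.2 kcal/mol at B3LYP-D3(BJ)/def2-TZVP; 0.7 kcal/mol apart, inside the margin.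

How often such an estimate holds was counted on some computed cases of the class; for further cases it may hold less often.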